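`C[C@@:8]1(c2ccoc2)[CH2:4][O:3][C:1]1=O`

The bonds to watch are C8-C4, O3-C1, C8-C1 and C4-O3, all in `C[C@@:8]1(c2ccoc2)[CH2:4][O:3][C:1]1=O>>C[C:8](c1ccoc1)=[C:1]=O.[CH2:4]=[O:3]`. As drawn, from left to right, this step is a [2+2] cycloreversion of a beta-lactone to a ketene and a carbonyl compound. The left side is one molecule, a beta-lactone with a four-membered ring of C1, O3, C4 and C8. C1 is the carbonyl carbon, with its carbonyl oxygen outside the ring and a single bond to the ring oxygen O3. O3 is bonded on its other side to C4, a methylene carbon, and C4 is bonded to C8, which closes the ring back to C1. C8 carries a methyl group and a furan ring, joined through a ring carbon that is not bonded to the furan oxygen, and it is drawn as a stereocentre. The right side has two molecules. One is the ketene, a chain of C8, C1 and the carbonyl oxygen, and there C8 has three neighbours and no stereo mark. The other is formaldehyde, made of C4, O3 and the two hydrogens of C4. C8-C4 breaks and O3-C1 breaks. C8-C1 rises to a double bond, and C4-O3 rises to a double bond. By reaction energy is meant the difference between the separate, relaxed molecules of the two sides; the energies are electronic, in the gas phase; the geometries come from B3LYP-D3(BJ)/def2-SVP and stay the same at both levels. This step's reaction energy is 31.3 kcal/mol at B3LYP/def2-SVP and 35.7 kcal/mol at B3LYP-D3(BJ)/def2-SVP, a shift of +4.4 kcal/mol. Among the 167 steps counted for this class, the shift has its median at +5.4 kcal/mol; +3.8 kcal/mol to +6.6 kcal/mol holds eight of ten; this step is among those counted and lies inside that span. With a further step of this class in hand, its reaction energy at B3LYP/def2-SVP plus 5.4 kcal/mol stands for the one at B3LYP-D3(BJ)/def2-SVP, give or take 1.6 kcal/mol, that span's farthest reach from its median; such a margin covers the move from one level to the other and says nothing of the error left at the second. This step by the rule: 31.3 kcal/mol plus 5.4 kcal/mol comes to 36.7 kcal/mol; at B3LYP-D3(BJ)/def2-SVP the calculation gives 35.7 kcal/mol, 1.0 kcal/mol away, inside the margin.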